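In the reaction as drawn, `[C@H]12C[C@H](CC[C@H]2[C@@](C)([OH:8])C=C[C@H]1C(C)=C)C.C([C:5]([n+:7]1ccc(cc1)N1CCCC1)=O)(C)C.[O-:9][C:2](C)=O>>C1C[C@@H]2[C@@H](C[C@H]1C)[C@@H](C=C[C@@]2([O:8][C:5](=O)C(C)C)C)C(=C)C.O=[C:2]([OH:9])C.C1CN(CC1)c1cc[n:7]cc1`, O8 is the hydroxyl oxygen of the substrate. It sits on a ring carbon that also bears a methyl group, a ring-fusion carbon and a carbon of the ring double bond. C5 is the carbonyl carbon of the isobutyryl pyrrolidinopyridinium, and it carries the carbonyl oxygen, an isopropyl group and N7, the positively charged ring nitrogen. The pyrrolidine ring stands on the ring carbon opposite N7. The acetate brings O9, the oxygen drawn with the negative charge, on C2. Between the two sides of the equation, O8-C5 and H8-O9 form, while C5-N7 and O8-H8 break.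

The drawing shows an acyl transfer from an acyl pyridinium ion to an alcohol, with a carboxylate taking the proton.

The forecaster was shown the drawings, the bonds that change, the method and what was asked, but no number. The forecaster pictured the reactants as a tight ion pair with the acetate against the positive ring. The forecaster reasoned that the acetate would bind the hydroxyl group strongly and make O8 quite alkoxide-like. It thought this arrangement would lower the barrier, since no charges would need to be separated. The branched carbon next to C5 and the tertiary alcohol should raise the barrier again. The forecaster judged that the pyrrolidino group would make C5 less electrophilic and N7 a poorer leaving group. It thought the ion pair would give up some electrostatic stabilisation as it reorganised. The forecaster expected C5-N7 to be stretched at the saddle point, since that bond would be weak and the leaving group neutral. The forecaster expected O8-C5 to be fairly advanced, since O8 would be a strong donor, but it expected the groups around C5 to keep that bond a little long.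

Now the calculated structures. The two bonds that break have C5-N7 at 1.48 Å at the start of the path and an O8-H8 distance of 1.00 Å at the reactant end of the path. The two bonds that form have O8-C5 measuring 1.36 Å at the path's product end and an H8-O9 distance of 0.98 Å at the path's end. Between these two pictures, the computed saddle point has O8-C5 of length 1.91 Å and H8-O9 at 1.18 Å and C5-N7 at 1.55 Å and O8-H8 at 1.24 Å at the saddle.

On the new carbon-oxygen bond, the guess of 1.70 Å for O8-C5 came out 0.21 Å too short. The forecast of 1.80 Å for C5-N7 proved 0.25 Å too long.

How far has each bond changed at this saddle point? Wiberg bond orders were computed with GFN2-xTB. Around C5, the computation yields O8-C5 with a bond order of 0.37 at the transition state and C5-N7 with a bond order of 0.79. Around the moving proton, the structure shows O8-H8 with a bond order of 0.36 and H8-O9 with a bond order of 0.46. The acetate partner shows C2-O9 with a bond order of 1.31.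

How high is the barrier for this arrangement of the three partners?

A neural network potential named OrbMol v2 yielded both geometries and energies. The potential imitates ωB97M-V with def2-TZVPD. A small network taught on like steps at the potential's target DFT level adjusted the electronic energies and left the geometries unchanged.

For the energies, the measure is gas-phase electronic energy, from the reactant-side minimum; in that minimum the molecules form one complex. The calculation arrives at a barrier of 8.7 kcal/mol. The blind guess of 13.0 kcal/mol for the barrier ended up 4.3 kcal/mol too high. For the whole step, the computed balance is an energy of reaction of -17.0 kcal/mol, from start to end of the path, with the products together as one complex. One arrangement and conformer of the partners was followed, and a lower one is not ruled out. Zero-point energy is not part of the electronic energies, and a hydrogen moves in this step. At the end of this path the pyridine has left the carbon; a shallow tetrahedral adduct on the way is not ruled out at the reference level.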